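How high are the chair and boat barriers in the rearrangement of `CO[C:9](=[CH2:6])[O:1][CH2:4][C:5](c1ccc(Cl)cc1)=[CH2:3]`, and how do the two transition states differ?

The methoxy group sits on C9, which also carries O1 and the double bond to the methylene end C6. The chlorophenyl group sits on C5, which stands between the methylene carbon C4, bound to O1, and the methylene end C3. Both ends, C6 and C3, carry hydrogen alone. The chain C6, C9, O1, C4, C5, C3 holds six atoms, and at the transition state these form a ring.

The step as drawn is `CO[C:9](=[CH2:6])[O:1][CH2:4][C:5](c1ccc(Cl)cc1)=[CH2:3]>>CO[C:9]([CH2:6][CH2:3][C:5](c1ccc(Cl)cc1)=[CH2:4])=[O:1]`. The new bond C6-C3 forms and O1-C4 breaks. C9-O1 rises to a double bond and C6-C9 drops to a single bond. At the other end of the chain, C4-C5 rises to a double bond and C5-C3 drops to a single bond. C9 now bears the methoxy group and O1 as the carbonyl oxygen of an ester group.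

Both paths start from this reactant and change these bonds, and what separates them is the shape of the ring at the saddle point. On the chair path the six atoms lie roughly as in the chair form of cyclohexane, and on the boat path roughly as in its boat form.

The forecaster reasoned that neither substituent sat on a bond-forming end. It thought that neither group would single out one shape by direct contact. The forecaster argued that the chair would let C6 and C3 approach in a staggered way. The boat was expected to eclipse C9-O1 and C4-C5 and to push the methoxy and chlorophenyl groups toward each other. The forecaster thought that the aryl ring could stay conjugated with the developing double bond in either shape. A substituent at C5 should shrink the gap compared with a bare system. The forecaster expected that the chair would have the lower barrier, and it guessed a definite size for the gap.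

What follows is electronic energy at ωB97M-V/def2-TZVP on geometries from B3LYP-D3(BJ)/def2-SVP in the gas phase, with each barrier counted from the reactant at its lowest located minimum, wherever nothing else is named. On the order of the two paths, the blind forecast that the chair path would have the lower barrier holds: the barrier in electronic energy above the reactant at its lowest located minimum at ωB97M-V/def2-TZVP//B3LYP-D3(BJ)/def2-SVP in the gas phase on the boat path, 26.0 kcal/mol, is higher than that on the chair path, 22.9 kcal/mol. The blind forecast of 4.0 kcal/mol for the gap by which the chair path would lie below the other, both barriers taken in electronic energy above the reactant at its lowest located minimum at ωB97M-V/def2-TZVP//B3LYP-D3(BJ)/def2-SVP in the gas phase, came out 0.9 kcal/mol too large, which counts as a hit.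

The barrier in electronic energy above the reactant at its lowest located minimum at ωB97M-V/def2-TZVP//B3LYP-D3(BJ)/def2-SVP in the gas phase of the chair path lies 3.1 kcal/mol below that of the boat path, and the chair path is favoured over the boat path, of the paths computed. Both paths end at the ester, and the reaction energy in electronic energy between the reactant and the product, each at its lowest located minimum at ωB97M-V/def2-TZVP//B3LYP-D3(BJ)/def2-SVP in the gas phase on the boat path, -37.0 kcal/mol, and that on the chair path, -36.8 kcal/mol, are about the same.

For the transition states themselves, the bond orders are of Wiberg's kind, in the IAO basis and the charges are IAO charges, at B3LYP-D3(BJ)/def2-SVP. The transition state is early in both paths. Set side by side, the two paths are about the same in the mean share of their change in bond order that the two forming and breaking bonds have made, the charge on O1, the charge on C4 and the charge on C3, all at the transition state.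

Next comes the balance between the two bonds that form and break, and the synchronicity at the chair transition state, 0.79, is larger than that at the boat transition state, 0.73. Comparing those two bonds on the boat path, O1-C4 is further along than C6-C3 at the boat transition state.

The next atom to ask about is C6, the methylene end of the new bond: the charge on C6 at the boat transition state, -0.39 e, is more negative than that at the chair transition state, -0.36 e.

For the pair of barriers with the method that supplied the geometries, the barrier in electronic energy above the reactant at its lowest located minimum at B3LYP-D3(BJ)/def2-SVP in the gas phase on the boat path, 20.8 kcal/mol, is higher than that on the chair path, 18.7 kcal/mol.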